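Three groups sit on the reacting atoms as drawn: a para-chlorophenyl ring, a methoxy group and a single hydrogen. In `Clc1ccc([C:6]#[N+:7][S-:1])cc1`, C6 carries the para-chlorophenyl ring and is triply bonded to N7, which bears a formal positive charge. N7 is bonded in turn to S1, the terminal atom of the chain, which bears a formal negative charge and has no substituent. The chlorine stands on the aryl ring, para to the ring carbon attached to C6. In `CO[C:8]#[CH:9]`, methoxyacetylene, C8 carries the methoxy group through its oxygen and C9 carries the hydrogen, with a triple bond joining the two carbons. Each end of the three-atom chain meets one end of this triple bond. Two new bonds form: C6-C9, between the aryl-bearing carbon and the hydrogen-bearing carbon, and S1-C8, between the sulfur and the methoxy-bearing carbon. C6-N7 and C9-C8, each a triple bond as drawn in its reactant, are ring bonds in the product. The sulfur-nitrogen bond of the chain stays in place, and the product is drawn with no formal charges.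

The product is `CO[c:8]1[s:1][n:7][c:6](-c2ccc(Cl)cc2)[cH:9]1`, an isothiazole. Its five-membered ring holds one sulfur, one nitrogen and three carbons. Around the ring the atoms run S1, N7, C6, C9, C8 and back to S1. The para-chlorophenyl group stays on C6, now next to N7 and C9. C9 keeps its hydrogen and stands between C6 and C8. The methoxy group stays on C8, now next to S1.

For this reaction's class there is a card, counted over 41 reactions that we computed ourselves; as drawn, each is a 1,3-dipolar cycloaddition of a nitrile sulfide to an alkyne, and each has a path that joins its two ends; all of them are computed here along the path that bonds the substituted carbon of the alkyne to the sulfur end of the dipole, and pair a nitrile sulfide with a terminal alkyne. Energies are electronic energies at ωB97M-V/def2-TZVP//B3LYP-D3(BJ)/def2-SVP in the gas phase; a barrier counts from the separated molecules. Eight of ten barriers of the card lie between 5.6 kcal/mol and 11.5 kcal/mol; the median is 8.4 kcal/mol. As an estimate for a member left out, the median of the others has a mean absolute error of 1.9 kcal/mol; for 44% of the members it lies within two kcal/mol. Made without this reaction, the estimate is 8.4 kcal/mol. Calculated, the barrier is 10.9 kcal/mol. Among the card's barriers this one lies inside the span that holds eight of ten. The estimate missed by 2.5 kcal/mol, too low; that is larger than the card's mean error of 1.9 kcal/mol. At the saddle point, for C6-C9 eight of ten of the card's reactions have 2.16 Å to 2.36 Å, the card estimates 2.24 Å, and the calculation gives 2.34 Å; for S1-C8 eight of ten of the card's reactions have 2.71 Å to 3.32 Å, the card estimates 2.85 Å, and the calculation gives 2.72 Å. As judged by how far its bonds have changed, the saddle point is early.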